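What does this step do to the molecule with the four-membered ring, bond by bond, and what comes out of it?

Take the groups at the reacting atoms. In the reactant `CC[C@@:2]1(c2ccc([N+](=O)[O-])cc2)[CH2:3][C:8](=O)[O:1]1`, C2 carries an ethyl group and a phenyl ring with a nitro group at its para position, C3 carries two hydrogens, and C8 carries a doubly bonded oxygen that has no label. On the right of the arrow stand `CC[C:2](c1ccc([N+](=O)[O-])cc1)=[CH2:3]` and `O=[C:8]=[O:1]`. The step drawn here, read from left to right, is a loss of carbon dioxide from a beta-lactone ([2+2] cycloreversion to an alkene).

The ring of the reactant has four atoms. O1 links C2 to C8, and C3 links the same two carbons along the other edge. C2 is drawn as a stereocentre with four different neighbours: O1, C3, the first carbon of the ethyl group and the ring carbon of the phenyl group. O1 is the single-bonded oxygen of the cyclic ester, and C8 is its carbonyl carbon.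

Now the changes, read off the two sides. C3-C8 breaks, and C2-O1 breaks. No pair of atoms that stands apart on the left is bonded on the right. C3-C2 rises to a double bond. In the alkene, C3 is a methylene end with C2 as its sole carbon partner, and C2, with three neighbours, is no stereocentre. O1-C8 rises to a double bond. In the second product, C8 is bonded to O1 and to the unlabelled oxygen, with a double bond to each.

By reaction energy is meant the difference between the separate, relaxed molecules of the two sides; all energies are electronic energies in the gas phase; the two levels differ in how the energy is computed, not in the structures: the geometries are those of B3LYP-D3(BJ)/def2-SVP. At B3LYP-D3(BJ)/def2-SVP this step's reaction energy is -8.2 kcal/mol; at B3LYP-D3(BJ)/def2-TZVP it is -14.3 kcal/mol: a shift of -6.1 kcal/mol. Among the 172 steps counted for this class, the shift has its median at -6.0 kcal/mol; -6.7 kcal/mol to -5.1 kcal/mol holds eight of ten; this step, one of those counted, lies inside that span. Given a further step of the class, its reaction energy at B3LYP-D3(BJ)/def2-SVP less 6.0 kcal/mol stands for the one at B3LYP-D3(BJ)/def2-TZVP; 0.9 kcal/mol is the margin, as far as that span reaches from the median; it is the shift's spread that the margin measures: how near either level comes to the true value is another matter. Applied to this step, the rule turns -8.2 kcal/mol into -14.2 kcal/mol (less 6.0 kcal/mol); the calculation at B3LYP-D3(BJ)/def2-TZVP has -14.3 kcal/mol; the difference, 0.1 kcal/mol, is inside the margin.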